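`COc1ccc(-c2cc[c:9](-[c:3]3[n:8][o:4][c:1](=O)[o:5]3)cn2)cc1`

The question is how far the barrier of the step below differs from level to level when the optimised structures are kept.

As drawn, C3 belongs to a five-membered ring and carries the pyridine ring through C9. The ring neighbours of C3 are N8 and O5, while N8 is bonded to O4. C1 stands between O4 and O5 and bears a carbonyl oxygen outside the ring. C9 is a carbon of the pyridine ring, and the ring carbon para to it carries a methoxyphenyl group.

The reaction as drawn is `COc1ccc(-c2cc[c:9](-[c:3]3[n:8][o:4][c:1](=O)[o:5]3)cn2)cc1>>COc1ccc(-c2cc[c:9]([N:8]=[C:3]=[O:5])cn2)cc1.O=[C:1]=[O:4]`.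

As drawn, from left to right, this step is a loss of carbon dioxide from a dioxazolone to an isocyanate (the Lossen type).

Reading the two sides against each other, three bonds break: C9-C3, N8-O4 and C1-O5. One new bond forms, C9-N8. In the drawing, C3-O5 rises to a double bond, and O4-C1 rises to a double bond. The isocyanate group holds N8, C3 and O5, and the carbon dioxide holds C1, O4 and the carbonyl oxygen.

The saddle point and the minima on both sides were optimised at B3LYP-D3(BJ)/def2-SVP, and every other level here is a single point on those geometries. What does the dispersion term do to the barrier? What does each further basis set or functional do to it? How high is the barrier at each level, and what reaction energy belongs to each?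

The level is B3LYP-D3(BJ)/def2-SVP in the gas phase and the energies are given in electronic energy, unless something else is named; a barrier is counted from the reactant at its lowest located minimum.

Take the dispersion term to begin with: at B3LYP-D3(BJ)/def2-SVP, in electronic energy, the D3(BJ) dispersion term moves the barrier, counted from the reactant at its lowest located minimum, by 0.4 kcal/mol, which counts as about the same. The dispersion term stays in place for the next two levels, which differ in basis set. For the first of them, set against B3LYP-D3(BJ)/def2-SVP, B3LYP-D3(BJ)/6-31G(d)//B3LYP-D3(BJ)/def2-SVP lowers the barrier, counted from the reactant at its lowest located minimum, by 1.2 kcal/mol, both in electronic energy in the gas phase. For the second, set against B3LYP-D3(BJ)/def2-SVP, B3LYP-D3(BJ)/def2-TZVP//B3LYP-D3(BJ)/def2-SVP lowers the barrier, counted from the reactant at its lowest located minimum, by 4.4 kcal/mol, both in electronic energy in the gas phase.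

The other functional enters with two basis sets. For the first of these, set against B3LYP-D3(BJ)/def2-SVP, M06-2X/6-31G(d)//B3LYP-D3(BJ)/def2-SVP raises the barrier, counted from the reactant at its lowest located minimum, by 10.9 kcal/mol, both in electronic energy in the gas phase. For the second of these, set against B3LYP-D3(BJ)/def2-SVP, M06-2X/def2-TZVP//B3LYP-D3(BJ)/def2-SVP raises the barrier, counted from the reactant at its lowest located minimum, by 7.9 kcal/mol, both in electronic energy in the gas phase.

How high, then, is the barrier at each of these levels?

Keeping the structures of the saddle point and of the minima on both sides as B3LYP-D3(BJ)/def2-SVP gave them, the barrier in electronic energy above the reactant at its lowest located minimum in the gas phase is 41.5 kcal/mol at B3LYP-D3(BJ)/def2-SVP, 41.9 kcal/mol at B3LYP/def2-SVP, 40.3 kcal/mol at B3LYP-D3(BJ)/6-31G(d), 37.1 kcal/mol at B3LYP-D3(BJ)/def2-TZVP, 52.4 kcal/mol at M06-2X/6-31G(d) and 49.4 kcal/mol at M06-2X/def2-TZVP.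

Now the two sides of the reaction as separate molecules, in the same order of levels.

The step carries a reaction energy in electronic energy between the separate, relaxed molecules of the two sides at B3LYP-D3(BJ)/def2-SVP in the gas phase that comes to -40.7 kcal/mol. Next stands a reaction energy in electronic energy between the separate, relaxed molecules of the two sides at B3LYP/def2-SVP//B3LYP-D3(BJ)/def2-SVP in the gas phase that comes to -44.2 kcal/mol. The first further basis set brings a reaction energy in electronic energy between the separate, relaxed molecules of the two sides at B3LYP-D3(BJ)/6-31G(d)//B3LYP-D3(BJ)/def2-SVP in the gas phase that comes to -35.5 kcal/mol. The second brings a reaction energy in electronic energy between the separate, relaxed molecules of the two sides at B3LYP-D3(BJ)/def2-TZVP//B3LYP-D3(BJ)/def2-SVP in the gas phase that comes to -44.3 kcal/mol. Of the two remaining levels, one gives a reaction energy in electronic energy between the separate, relaxed molecules of the two sides at M06-2X/6-31G(d)//B3LYP-D3(BJ)/def2-SVP in the gas phase that comes to -32.2 kcal/mol. The other gives a reaction energy in electronic energy between the separate, relaxed molecules of the two sides at M06-2X/def2-TZVP//B3LYP-D3(BJ)/def2-SVP in the gas phase that comes to -39.2 kcal/mol.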